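Read the drawing before anything else. The fluoro member runs `O=c1o[cH:4][cH:5][cH:9][c:7]1F.COB(OC)[C:8]#[CH:1]>>COB(OC)[C:8]1=[CH:1][C@@H:4]2OC(=O)[C@@:7]1(F)[CH:9]=[CH:5]2`, and the trifluoromethyl member uses `O=c1o[cH:4][cH:5][cH:9][c:7]1C(F)(F)F` in place of `O=c1o[cH:4][cH:5][cH:9][c:7]1F`, with `[CH:1]#[C:8]B(OC)OC` as the partner in both. That one group is the whole change. It sits on C7, an atom that gains a bond, and C7 also stands next to the carbonyl carbon of the ring. C4 stands next to the ring oxygen, and C5 and C9 link it to C7. On the partner, C8 carries the dimethoxyboryl group and C1 carries a hydrogen. Two bonds form: C7-C8 and C4-C1.

The forecaster reasoned that both groups would pull density out of the ring. It thought that electronic effects alone would slightly favour the trifluoromethyl member. Two other effects were expected to point the other way. The forecaster argued that the large trifluoromethyl group would repel the dimethoxyboryl group on C8. It reasoned that fluorine would ease the bending of C7 from planar to pyramidal. The forecaster concluded that these two effects would outweigh the electronic edge, and that the fluoro member would have the lower barrier. It guessed a size for the gap too.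

Energies first: the level is ωB97M-V/def2-TZVP//B3LYP-D3(BJ)/def2-SVP in the gas phase and the energies are given in electronic energy, unless something else is named; a barrier is counted from the separated molecules. The blind forecast that the fluoro member would have the lower barrier holds: the barrier in electronic energy above the separated molecules at ωB97M-V/def2-TZVP//B3LYP-D3(BJ)/def2-SVP in the gas phase for the fluoro member, 18.2 kcal/mol, is lower than that for the trifluoromethyl member, 19.5 kcal/mol. On the size of the gap, the blind forecast of 2.5 kcal/mol for the gap by which the fluoro member would lie below the other, both barriers taken in electronic energy above the separated molecules at ωB97M-V/def2-TZVP//B3LYP-D3(BJ)/def2-SVP in the gas phase, came out 1.2 kcal/mol too large, which counts as a hit. In the calculation, the barrier in electronic energy above the separated molecules at ωB97M-V/def2-TZVP//B3LYP-D3(BJ)/def2-SVP in the gas phase of the fluoro member lies 1.3 kcal/mol below that of the trifluoromethyl member.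

Now the transition states. Bond orders are Wiberg bond orders in the IAO basis and charges are IAO charges, at B3LYP-D3(BJ)/def2-SVP. The transition state is early in both members. Take the two new bonds, member by member: at the transition state of the fluoro member, C4-C1 is further along than C7-C8, and at the transition state of the trifluoromethyl member, C4-C1 is further along than C7-C8. The two members are about the same in the share of its change in bond order that C7-C8 has made, the share of its change in bond order that C4-C1 has made and the charge on C1, all at the transition state.

The charges on the other reacting carbons come next. On the carbon that bears the varied group, the charge on C7 at the transition state of the trifluoromethyl member, -0.13 e, is more negative than that at the transition state of the fluoro member, 0.24 e. On the boron-bearing carbon, the charge on C8 at the transition state of the fluoro member, -0.13 e, is more negative than that at the transition state of the trifluoromethyl member, -0.10 e. For the other new bond, the calculation shows C4 with a charge of 0.11 e at the transition state of the trifluoromethyl member, beside C4 with a charge of 0.09 e at the transition state of the fluoro member.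

Where does the step end? The reaction energy in electronic energy between the separate, relaxed molecules of the two sides at ωB97M-V/def2-TZVP//B3LYP-D3(BJ)/def2-SVP in the gas phase for the trifluoromethyl member, -34.4 kcal/mol, is higher than that for the fluoro member, -36.8 kcal/mol.

One thing left to look at: how far all this hangs on the level. The barrier in electronic energy above the separated molecules at B3LYP-D3(BJ)/def2-SVP in the gas phase for the trifluoromethyl member, 12.4 kcal/mol, and that for the fluoro member, 11.7 kcal/mol, are about the same.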